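The case is `C1COC([C@@H:8]2[CH:9]=[CH:2][CH:4]=[CH:7]2)O1>>C1COC([C:8]2=[CH:9][CH:2]=[CH:4][CH2:7]2)O1`, and the drawn structures place the groups at once: the ring carbon C8 bears H8 and a dioxolane ring, attached through the dioxolane carbon that lies between its two oxygens, while C9 and C7, the two ring neighbours of C8, each bear one hydrogen.

The step drawn here, read from left to right, is a [1,5]-sigmatropic hydrogen shift.

The reactant `[CH:2]1=[CH:9][CH:8](C2OCCO2)[CH:7]=[CH:4]1` is a substituted cyclopentadiene. Its five-membered carbon ring runs through C8, C9, C2, C4 and C7 and closes by a single bond from C7 back to C8. C8 is the one saturated carbon of that ring. C9-C2 and C4-C7 are the two double bonds, linked by the single bond C2-C4, and C2 and C4 each bear one hydrogen. The dioxolane ring is saturated, with two oxygens and three carbons, and none of its atoms is among the labelled reacting atoms.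

One bond to hydrogen breaks and one forms: H8-C8 breaks and H8-C7 forms. C8 and C7 are directly bonded, so H8 ends on the adjacent ring carbon. The remaining four changes lie in the ring. C8-C9 rises to a double bond, and C2-C4 rises to a double bond. C9-C2 drops to a single bond, and C4-C7 drops to a single bond. The carbon skeleton and the dioxolane ring are the same on both sides.

The product `[CH:2]1=[CH:4][CH2:7][C:8](C2OCCO2)=[CH:9]1` is again a substituted cyclopentadiene, with C7 as its saturated ring carbon, bearing two hydrogens, H8 among them, and with the dioxolane ring now on C8, a doubly bonded carbon.

Electronic energies in the gas phase, barriers from the reactant at its lowest located minimum; both levels on geometries from B3LYP-D3(BJ)/def2-SVP.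

Between B3LYP/def2-SVP and B3LYP-D3(BJ)/def2-SVP this step's barrier moves by +0.3 kcal/mol: from 26.1 kcal/mol to 26.4 kcal/mol.

Its class, 502 steps computed alike, has a median of -1.2 kcal/mol for that change, with eight of ten from -2.9 kcal/mol to +0.6 kcal/mol: this step lies inside that span.

A next step of this class computed alike: its barrier at B3LYP/def2-SVP plus the class's median, give or take 1.8 kcal/mol, is what to expect at B3LYP-D3(BJ)/def2-SVP: it held in eight of ten or more of these steps.

On this step itself 26.1 kcal/mol with the median added gives 24.9 kcal/mol, 1.5 kcal/mol from the 26.4 kcal/mol at B3LYP-D3(BJ)/def2-SVP: within that allowance.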